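The bonds that have to be made and broken can all be traced in one labelled drawing: `CCC[C@:8]1(c2ccccc2)[CH2:2][C:5](=O)[O:3]1>>CCC[C:8](c1ccccc1)=[CH2:2].O=[C:5]=[O:3]`. As drawn, from left to right, this step is a loss of carbon dioxide from a beta-lactone ([2+2] cycloreversion to an alkene).

Two bonds break, C2-C5 and C8-O3. C2-C8 rises to a double bond, and O3-C5 rises to a double bond. No bond forms between atoms that start apart: C2 and C8 are already joined in the reactant, and so are O3 and C5. All four changes therefore lie among the same four atoms.

The reactant `CCC[C@:8]1(c2ccccc2)[CH2:2][C:5](=O)[O:3]1` holds a four-membered ring of three carbons and one oxygen. Going round it by the labels, C8 is bonded to C2, C2 to C5, C5 to O3, and O3 back to C8. C5 is the carbonyl carbon: besides C2 and O3, it carries a doubly bonded oxygen that has no label and stands outside the ring. C2 is a plain methylene carbon with two hydrogens, set between C8 and C5. C8 carries a phenyl group and a straight propyl chain besides its two ring bonds, so it has no hydrogen, and it is the one stereocentre drawn. The bond C8-O3 thus joins the carbon with the two groups to the ring oxygen, while C2-C5 joins the methylene carbon to the carbonyl carbon.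

On the right of the arrow stand two molecules. The alkene `[CH2:2]=[C:8](CCC)c1ccccc1` has C8 and C2 as its double-bonded carbons. C2 is now a methylene end that keeps both its hydrogens, and C8 keeps the phenyl group and the propyl chain, so both groups stand on the same alkene carbon and C8 is a stereocentre no more. Carbon dioxide `O=[C:5]=[O:3]` takes C5, O3 and the unlabelled oxygen, with each oxygen doubly bonded to C5. No hydrogen moves anywhere in the step, and the phenyl ring and the propyl chain come through as drawn.

Energies are electronic, at B3LYP-D3(BJ)/def2-SVP in the gas phase, counted from the minimum at the reactant end of the path; how far a bond has come means the share made of its change in Wiberg bond order between the path's two ends. The step has a barrier of 27.5 kcal/mol and a reaction energy of -16.6 kcal/mol. The saddle point has C2-C5 at 1.69 Å (bond order 0.67) and C8-O3 at 2.29 Å (bond order 0.13). The 142 steps of its class, computed alike, have a median of 59% for how far the two breaking bonds have come at the saddle point, and eight of ten lie between 57% and 60%; here it is 57% on the mean: this step lies at the lower edge of that span, within a point of its end. Up to a reaction energy of -14.7 kcal/mol, their median, these steps make up the more downhill half, with saddle points at a median of 59%; the other half at 59%: within a point of each other: in this class the two halves do not part; this step is of the more downhill half. Its class beside two others computed alike, in the order of their median reaction energies; each gives that median and the median of how far the bonds have come at the saddle points: a 1,3-dipolar cycloaddition of a nitrile sulfide to an alkyne, 205 steps: -75.4 kcal/mol, 18%; this step's class, 142 steps: -14.7 kcal/mol, 59%; a retro-hetero-Diels-Alder loss of carbon dioxide from a 3,6-dihydro-2-pyranone to a diene, 409 steps: -0.4 kcal/mol, 53%. Over the steps of this step's class the bond in C2-C5's place is the further along at the saddle point in 0 of every 100, the one in C8-O3's place in 98; in 2 the two are level or no call can be made; in this step C8-O3 is the further along. Within 2 points of the median of this step's class: there lie eight of ten or more of its steps, and so much a next step of the class has to allow for. On the same geometries the more reliable ωB97M-V/def2-TZVP gives this step a barrier of 34.7 kcal/mol. At ωB97M-V/def2-TZVP the median reaction energy for the 1,3-dipolar cycloaddition of a nitrile sulfide to an alkyne would be about -83 kcal/mol in place of -75.4 kcal/mol.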